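`C[C:3](C#N)=[N+:8]=[N-:5].C/[CH:4]=[N:9]/c1ccc(F)cc1`

How much does the barrier of this step depend on the level of theory?

Let us begin with the bonds to be made, C3-C4 and N5-N9, in the step `C[C:3](C#N)=[N+:8]=[N-:5].C/[CH:4]=[N:9]/c1ccc(F)cc1>>C[C@@:3]1(C#N)[N:8]=[N:5][N:9](c2ccc(F)cc2)[C@H:4]1C`. Read the left side atom by atom. C3 carries a methyl group and a cyano group and is doubly bonded to N8, which is doubly bonded to the terminal N5. C4 carries a methyl group and a hydrogen and is doubly bonded to N9, which carries a fluorinated phenyl ring. On the way to the product, C3-N8 drops to a single bond and C4-N9 drops to a single bond. Every atom on the left ends up in the product.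

The step drawn here, read from left to right, is a 1,3-dipolar cycloaddition of a diazo compound to an imine.

The saddle point of this step and the minima on both sides were optimised at B3LYP-D3(BJ)/def2-SVP. At the saddle point the reacting atoms form a ring of five atoms. The other two levels are single points on those same structures.

Your question now splits into three smaller ones. What does leaving the geometry's own level do to the barrier? How high is the barrier at each level? And what is the reaction energy at each?

Unless something else is named, an energy here is an electronic energy at B3LYP-D3(BJ)/def2-SVP in the gas phase and a barrier is counted from the separated molecules. The first of the other two levels differs in functional and in basis set, and here in electronic energy in the gas phase, the change from B3LYP-D3(BJ)/def2-SVP to PBE0-D3(BJ)/def2-TZVP//B3LYP-D3(BJ)/def2-SVP raises the barrier, counted from the separated molecules, by 1.1 kcal/mol. The second differs in functional alone, and here in electronic energy in the gas phase, the change from B3LYP-D3(BJ)/def2-SVP to ωB97X-D/def2-SVP//B3LYP-D3(BJ)/def2-SVP raises the barrier, counted from the separated molecules, by 2.9 kcal/mol.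

Turning to the barriers themselves, keeping the structures of the saddle point and of the minima on both sides as B3LYP-D3(BJ)/def2-SVP gave them, the barrier in electronic energy above the separated molecules in the gas phase is 17.5 kcal/mol at B3LYP-D3(BJ)/def2-SVP, 18.6 kcal/mol at PBE0-D3(BJ)/def2-TZVP and 20.4 kcal/mol at ωB97X-D/def2-SVP.

Your last point concerns the other end of the step, the product set against the separate reactants. The calculation has a reaction energy of -21.2 kcal/mol at B3LYP-D3(BJ)/def2-SVP in the gas phase, in electronic energy, between the separate, relaxed molecules of the two sides for the step as drawn. Beside it stands a reaction energy of -25.5 kcal/mol at PBE0-D3(BJ)/def2-TZVP//B3LYP-D3(BJ)/def2-SVP in the gas phase, in electronic energy, between the separate, relaxed molecules of the two sides. The remaining level gives a reaction energy of -28.3 kcal/mol at ωB97X-D/def2-SVP//B3LYP-D3(BJ)/def2-SVP in the gas phase, in electronic energy, between the separate, relaxed molecules of the two sides.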